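What actually happens, bond by bond, in `C[C:6]#[N+:5][CH2-:7].COC(=O)[C:8]#[N:9]>>COC(=O)[C:8]1=[N:9][CH2:7][N:5]=[C:6]1C`?

Start with the bonds. Two have to form: C6-C8 and C7-N9. N5-C6 and C8-N9 are each drawn triple on the left and double on the right. Partner A is `[CH2-:7][N+:5]#[C:6]C`, which bears N5, C6 and C7, and partner B is `COC(=O)[C:8]#[N:9]`, which bears C8 and N9. The step drawn here, read from left to right, is a 1,3-dipolar cycloaddition of a nitrile ylide to a nitrile.

Now look at what sits on the reacting atoms. C6 carries a methyl group and C8 carries the ester group, while C7 is a bare methylene end. In the drawing, N5 has the formal positive charge and C7 the formal negative one. The product is a five-membered ring with two nitrogens in it.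

That leaves some open questions. Do the two new bonds grow at one pace, or does one run ahead of the other? Where between the two ends does the transition state lie? How much does each partner have to bend, and how high is the climb?

Take the geometry. The saddle point shows 2.24 Å for C6-C8 and 2.43 Å for C7-N9 at the transition state. Next comes C6-C8 at 1.50 Å at the product end of the path, with C7-N9 at 1.45 Å. To say how far each bond has come we need a measure: bond orders are Wiberg bond orders in the IAO basis, at B3LYP-D3(BJ)/def2-SVP. The two forming bonds show a C6-C8 bond order of 0.25 at the transition state and a C7-N9 bond order of 0.21. The drawn triple bond shows a C8-N9 bond order of 2.60. C6-C8 has made 23% of its change in bond order, and C7-N9 has made 20% of its change in bond order. At the transition state, C6-C8 and C7-N9 are about equally far along. The transition state is early, and along the path the bonds change in one stage.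

Now the orbitals. Which pairing of the two partners lies closer in energy? The gap from the HOMO of partner A to the LUMO of partner B at B3LYP-D3(BJ)/def2-SVP, 3.2 eV, is smaller than the gap from the HOMO of partner B to the LUMO of partner A at B3LYP-D3(BJ)/def2-SVP, 8.7 eV.

Energies come next, and the level is ωB97M-V/def2-TZVP//B3LYP-D3(BJ)/def2-SVP in the gas phase and the energies are given in enthalpy, unless something else is named; a barrier is counted from the complex of the two partners. What does it cost to bend each partner into its shape at the saddle point? The electronic distortion energy of partner B at B3LYP-D3(BJ)/def2-SVP in the gas phase, 5.0 kcal/mol, is smaller than that of partner A, 11.3 kcal/mol. Between them the calculation has an electronic interaction energy of -18.3 kcal/mol between the two distorted partners at the transition state at B3LYP-D3(BJ)/def2-SVP in the gas phase.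

How high is the climb, then? The step has a barrier in enthalpy above the complex of the two partners at ωB97M-V/def2-TZVP//B3LYP-D3(BJ)/def2-SVP in the gas phase that comes to 6.5 kcal/mol. And where does it end? The path finishes with a -62.2 kcal/mol reaction energy in enthalpy between the minima at the two ends of the path at ωB97M-V/def2-TZVP//B3LYP-D3(BJ)/def2-SVP in the gas phase.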